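Let us start from what the forecaster could see: two drawn structures, the product, the list of bonds that change, and the question. It had no geometry and no energy. We stand in the same place for a moment. On the board, partner A is `C[N-:3][N+:6]#[C:2]C(C)=O`, which bears C2, N3 and N6, and partner B is `[CH:8]#[C:5]OC`, which bears C5 and C8. The acetyl group sits on C2, a methyl group on N3, the methoxy group on C5, and C8 carries a hydrogen. The product `CO[c:5]1[cH:8][n:3](C)[n:6][c:2]1C(C)=O` contains a five-membered ring. To get there, C2-C5 forms and N3-C8 forms, and no bond is marked as breaking.

Now the reasoning from the structures alone. The forecaster reasoned that both new bonds would arise in one kinetic step. It thought that the barrier would be set by bending two linear fragments toward their ring shapes and by the quality of the frontier overlap. The forecaster pictured C2 as the electrophilic end of its partner, made so by the acetyl group, and it reasoned that the same group should take away some of that partner's intrinsic reactivity. The forecaster assumed that the methoxy group would push electron density onto C8. To the forecaster, joining C2 to C5 and N3 to C8 was therefore the mismatched pairing, which it expected to cost something in the barrier. It also reasoned that the mismatch would remove the polarisation that could let one bond run away from the other. The carbon-carbon contact was expected to be the shorter of the two, since the forecaster thought that carbon-carbon overlap builds sooner and that the acetyl-bearing carbon would be the more distorted end. Both contacts should still be long, and the forecaster inferred from that and from a strongly downhill step that the saddle point would come early.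

We turn to the optimised saddle point, bond by bond. The carbon-carbon contact comes out as C2-C5 at 2.29 Å at the transition state, and the forecast of 2.25 Å for C2-C5 came out 0.04 Å too short, which counts as a hit. For the nitrogen end we find N3-C8 at 2.47 Å; here the forecast of 2.42 Å for N3-C8 came out 0.05 Å too short, which counts as a hit.

How far along are these bonds? A convention for that question: by bond order is meant the Wiberg bond order in the IAO basis, by charge the IAO charge, at B3LYP-D3(BJ)/def2-SVP. On that scale, C2-C5 has covered 18% of the way to its product bond order at the transition state, and N3-C8 has covered 14% of the way to its product bond order. As for the place of the saddle point on the path, the blind forecast that the transition state would be early holds: the saddle point is early.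

What remains is the height of the climb, and we need to fix what we are counting: unless something else is named, an energy here is a free energy (low modes after Grimme, 1 atm) at ωB97M-V/def2-TZVP on geometries from B3LYP-D3(BJ)/def2-SVP in the gas phase, and a barrier is counted from the complex of the two partners. The calculation arrives at a barrier in free energy (low modes after Grimme, 1 atm) above the complex of the two partners at ωB97M-V/def2-TZVP//B3LYP-D3(BJ)/def2-SVP in the gas phase that comes to 15.6 kcal/mol. The blind forecast of 16.0 kcal/mol for the barrier in free energy (low modes after Grimme, 1 atm) above the complex of the two partners at ωB97M-V/def2-TZVP//B3LYP-D3(BJ)/def2-SVP in the gas phase came out 0.4 kcal/mol too high, which counts as a hit.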